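`Clc1cc[n:9]cc1.Clc1ccc([C:8](=[O:2])[O:7][OH:3])cc1`

Two ring carbons flank the nitrogen N9, and the carbonyl carbon C8 carries the peroxy unit O7-O3 with H3 at its end, in the reaction as drawn: `Clc1cc[n:9]cc1.Clc1ccc([C:8](=[O:2])[O:7][OH:3])cc1>>Clc1cc[n+:9]([O-:3])cc1.Clc1ccc([C:8]([OH:2])=[O:7])cc1`. As drawn, from left to right, this step is an oxidation of a pyridine at nitrogen to its N-oxide by a peracid. The pyridine is a six-membered ring of five carbons and one nitrogen, with a chlorine on the ring carbon opposite the nitrogen. N9 bears no hydrogen and carries no formal charge. The peracid has a benzene ring with a chlorine on the ring carbon opposite the one that carries C8. C8 is joined to that ring, to the carbonyl oxygen O2 by a double bond and to O7 by a single bond. O3 leaves O7 and passes to N9: the O3-O7 bond breaks, and the N9-O3 bond forms. The O3-H3 bond breaks as well, and H3 passes to O2, where the new H3-O2 bond forms. In the same step, C8-O2 drops to a single bond and O7-C8 rises to a double bond. In the drawn oxide product, N9 bears a formal positive charge and O3 a formal negative charge, with O3 bonded to N9 alone. The second product is a carboxylic acid whose hydroxyl oxygen is O2 and whose carbonyl oxygen is O7. The barriers told here are electronic energies, all at B3LYP-D3(BJ)/def2-SVP; no structure was relaxed in a solvent model: each such model acts on the gas-phase geometries as they are; each barrier stands above the separated molecules. In the gas phase this step's barrier is 11.5 kcal/mol; in a conductor-like polarizable continuum model of toluene it is 8.8 kcal/mol, a shift of -2.7 kcal/mol with the change of medium. With 57 steps of this class counted, a median shift of -2.4 kcal/mol is found, and a span of -2.8 kcal/mol to -1.7 kcal/mol for eight of ten; this step is one of the counted; it lies within that span. As for a further step of this class, take 2.4 kcal/mol off the value in the gas phase, and the result estimates that step's barrier in the conductor-like model of toluene; the margin that goes with the estimate is 0.7 kcal/mol, the farthest that the span runs from its median; no error of a continuum model is in that margin, only the spread of the shift. For the step at hand, 11.5 kcal/mol less 2.4 kcal/mol gives 9.1 kcal/mol; the barrier computed in the conductor-like model of toluene is 8.8 kcal/mol, a distance of 0.3 kcal/mol, inside the margin; without the 2.4 kcal/mol of the rule the gap is 2.7 kcal/mol.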